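When this oxygen-bridged bicycle falls apart, which two-carbon bridge leaves, and how high is the barrier for each? A good question, and we can start with the drawing itself, `FC(F)(F)[C:1]1=[C:8](C(F)(F)F)[C@:4]2(c3ccc(Br)cc3)O[C@H:7]1[CH:5]=[CH:6]2`.

Two bridgeheads, C4 and C7, are joined through the ring oxygen. C4 carries the bromophenyl group, and C7 carries only a hydrogen. Two carbon bridges also run between them. One is C5-C6, a double bond with one hydrogen on each carbon. The other is C1-C8, also a double bond, and each of its carbons bears a trifluoromethyl group. C8 and C6 are the neighbours of C4, while C1 and C5 are the neighbours of C7.

Now the fork. Both paths break two bonds and send one bridge away as an alkyne, and the other bridge stays in a five-membered ring with the oxygen. If C4-C6 and C7-C5 break, the bare bridge leaves as acetylene, `[CH:6]#[CH:5]`, and the furan `FC(F)(F)[c:1]1[cH:7]o[c:4](-c2ccc(Br)cc2)[c:8]1C(F)(F)F` remains. In that furan, C4-C8 and C1-C7 rise to double bonds and C8-C1 drops to a single bond, while C5-C6 rises to a triple bond in the acetylene. If C4-C8 and C7-C1 break, C1 and C8 leave as the alkyne `FC(F)(F)[C:1]#[C:8]C(F)(F)F`, and the furan `Brc1ccc(-[c:4]2[cH:6][cH:5][cH:7]o2)cc1` remains. Here C4-C6 and C5-C7 rise to double bonds, C6-C5 drops to a single bond, and C1-C8 rises to a triple bond.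

From these structures alone, what would one expect? The forecaster reasoned that the trifluoromethyl groups would decide the matter and that the aryl group on C4 would not discriminate. It thought that the strongly electron-poor alkene C1-C8 would be a superb partner for the aryl furan. It argued that a large bonding stabilization would then hold that bridge in place until the alkyne could depart. It judged that the furan and electron-poor alkyne pair would lie well uphill, and it expected the transition state to inherit that cost. The forecaster expected that acetylene loss would have the lower barrier, by a gap it estimated in advance.

The level is ωB97M-V/def2-TZVP//B3LYP-D3(BJ)/def2-SVP in the gas phase and the energies are given in electronic energy, unless something else is named; a barrier is counted from the reactant at its lowest located minimum. On the order of the two barriers, the blind forecast that the loss of less substituted bridge path would have the lower barrier does not hold: the barrier in electronic energy above the reactant at its lowest located minimum at ωB97M-V/def2-TZVP//B3LYP-D3(BJ)/def2-SVP in the gas phase on the loss of less substituted bridge path, 39.7 kcal/mol, is higher than that on the loss of more substituted bridge path, 35.6 kcal/mol. The blind forecast of 5.0 kcal/mol for the gap by which the loss of less substituted bridge path would lie below the other, both barriers taken in electronic energy above the reactant at its lowest located minimum at ωB97M-V/def2-TZVP//B3LYP-D3(BJ)/def2-SVP in the gas phase, came out 9.1 kcal/mol too large.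

Next come the two transition states, and one convention for reading them: bond orders are Wiberg bond orders in the IAO basis, at B3LYP-D3(BJ)/def2-SVP. Start with the bare bridge leaving. At its saddle point, C7-C5 at the transition state of the loss of less substituted bridge path, 2.06 Å, is shorter than C4-C6, 2.20 Å. How far have those two bonds come in bond order? C4-C6 has made 63% of its change in bond order at the transition state of the loss of less substituted bridge path, and C7-C5 has made 55% of its change in bond order. Along the path as a whole, the transition state of the loss of less substituted bridge path is central.

Now turn to the substituted bridge leaving. For this path, C4-C8 at the transition state of the loss of more substituted bridge path, 2.36 Å, is longer than C7-C1, 2.01 Å. In bond order, C4-C8 has made 71% of its change in bond order at the transition state of the loss of more substituted bridge path, and C7-C1 has made 54% of its change in bond order. As for position along the path, the transition state of the loss of more substituted bridge path is late.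

Put the two barriers side by side once more: the barrier in electronic energy above the reactant at its lowest located minimum at ωB97M-V/def2-TZVP//B3LYP-D3(BJ)/def2-SVP in the gas phase of the loss of less substituted bridge path lies 4.1 kcal/mol above that of the loss of more substituted bridge path. That gives the verdict of this calculation: the loss of more substituted bridge path is favoured over the loss of less substituted bridge path, of the paths computed.

Now the separated products of each path. The reaction energy in electronic energy between the separate, relaxed molecules of the two sides at ωB97M-V/def2-TZVP//B3LYP-D3(BJ)/def2-SVP in the gas phase on the loss of less substituted bridge path, 14.4 kcal/mol, is lower than that on the loss of more substituted bridge path, 23.6 kcal/mol. One last pair of barriers remains: the barrier in electronic energy above the reactant at its lowest located minimum at B3LYP-D3(BJ)/def2-SVP in the gas phase on the loss of less substituted bridge path, 33.9 kcal/mol, is higher than that on the loss of more substituted bridge path, 28.4 kcal/mol.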